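Notes for later, one step only. Start at the reactant end, with two separate molecules: `N#Cc1cccc([C:5]#[N+:6][O-:7])c1` and `C[C:2]#[C:4]C`. The left-hand molecule has a benzene ring with two groups in a meta relationship: a cyano group and the chain C5, N6, O7. C5 is bonded to the ring and is drawn with a triple bond to N6. N6 has a formal positive charge, O7 has a formal negative charge, and N6-O7 is drawn as a single bond. In the right-hand molecule, C2 and C4 are joined by a triple bond and each carries one methyl group. That molecule is symmetric as drawn, so the labels C2 and C4 are just names at this end.

Now the whole change as drawn: `N#Cc1cccc([C:5]#[N+:6][O-:7])c1.C[C:2]#[C:4]C>>C[c:2]1[c:5](-c2cccc(C#N)c2)[n:6][o:7][c:4]1C`. The product side has a new ring of five atoms, C2, C5, N6, O7 and C4, with the benzene ring on C5 and a methyl group on each of C2 and C4. Two bonds form, C5-C2 and O7-C4. Nothing breaks as drawn: N6 stays bonded to both C5 and O7, and C2 stays bonded to C4. The cyano group stays where it is on the benzene ring.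

As drawn, from left to right, this step is a 1,3-dipolar cycloaddition of a nitrile oxide to an alkyne.

Conventions for these notes: what follows is electronic energy at B3LYP-D3(BJ)/def2-SVP in the gas phase, with each barrier counted from the complex of the two partners, wherever nothing else is named. For the bonds, charges are IAO charges and bond orders are Wiberg bond orders in the IAO basis. Walking the path from the reactant end, three things need pinning down: where the transition state lies, what it costs to reach, and how far the two forming bonds have come there.

Where does the transition state lie? The transition state comes at 23% of the stretch of the path in which the bonds change. The atoms to look at there are C5 and C2, and O7 and C4. 23% into the stretch of the path in which the bonds change, the electronic energy at B3LYP-D3(BJ)/def2-SVP in the gas phase stands at 20.4 kcal/mol above the complex of the two partners; C5-C2 is 2.25 Å long (bond order 0.26), O7-C4 is 2.33 Å long (0.19).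

What does the climb to this structure cost? The climb comes out as a barrier of 20.4 kcal/mol at B3LYP-D3(BJ)/def2-SVP in the gas phase, in electronic energy, above the complex of the two partners. Right beside it stands a barrier of 22.3 kcal/mol at ωB97M-V/def2-TZVP//B3LYP-D3(BJ)/def2-SVP in the gas phase, in electronic energy, above the complex of the two partners.

How far have the two forming bonds come at the transition state? Early or late is judged here by the bond orders: on average the two forming bonds have come 19% of their way at the transition state (early under 40%, late over 60%), which makes it early; the place on the way, in per cent of the stretch, is a second measure.

Then on toward the ring: the atoms to look at again are C5 and C2, and O7 and C4, the pairs that the drawing joins in the new ring. 77% into the stretch of the path in which the bonds change, the electronic energy at B3LYP-D3(BJ)/def2-SVP in the gas phase stands at 28.6 kcal/mol below the complex of the two partners; C5-C2 is 1.59 Å long (bond order 1.01), O7-C4 is 1.77 Å long (0.80). Note that the path goes on beyond the point at 77% of that stretch: the energy there is still 43.9 kcal/mol above the minimum at the product end of the path. For the step as a whole, the calculation gives a reaction energy of -72.5 kcal/mol at B3LYP-D3(BJ)/def2-SVP in the gas phase, in electronic energy, between the minima at the two ends of the path.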